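`CC(=O)[N-:9]/[N+:7](C)=[N:3]/C(F)(F)F.C[CH:2]=[CH2:5]>>CC(=O)[N:9]1[N:7](C)[N:3](C(F)(F)F)[CH2:5][C@@H:2]1C`

`CC(=O)[N-:9]/[N+:7](C)=[N:3]/C1CC1.C[CH:2]=[CH2:5]>>CC(=O)[N:9]1[N:7](C)[N:3](C2CC2)[CH2:5][C@@H:2]1C`

One class holds both reactions shown: taken from left to right as drawn, either one is a 1,3-dipolar cycloaddition of an azimine to an alkene.

Same in both reactions: the alkene and the azimine skeleton. In the alkene, C2 carries a methyl group and C5 is the methylene end of the C5-C2 double bond. The azimine is a chain of three nitrogens with N7 in the middle, N9 at one end and N3 at the other. N9 carries an acetyl group and a formal negative charge; N7 carries a methyl group and a formal positive charge, and it is double-bonded to N3. The left-hand side is two separate molecules. The right-hand side is one molecule, a saturated ring of five atoms: N9, N7, N3, C5 and C2 in that order round the ring, with no formal charges left. New on the right: N3-C5 and N9-C2, two bonds that form in each reaction. Gone on the right: the two double bonds. N3-N7 drops to a single bond, and C5-C2 drops to a single bond. The one change between members is the group on N3: the trifluoromethyl member has a trifluoromethyl group there, the cyclopropyl member a cyclopropyl group, attached through a ring carbon. On the left N3 is the doubly bonded end of the azimine; on the right it is a ring atom joined to C5. On both sides the group sits directly on an atom whose bonds change.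

One definition serves both members: right-hand side less left-hand side, taken between the separate, relaxed molecules of the two sides; the four reaction energies are computed at B3LYP-D3(BJ)/def2-SVP for the gas phase; which member has the lower, that is the more negative, reaction energy is said only for differences above 1.0 kcal/mol; the four numbers rest on the structures optimised at B3LYP-D3(BJ)/def2-SVP, on which the harmonic frequencies are computed at the same level; free energy is meant at 298.15 K, with each molecule as an ideal gas at 1 atm; where two molecules become one, the free motion of two is traded for vibration in one, and the entropy so lost puts the reaction energy in free energy above the electronic one.

In electronic energy the reaction energy of the trifluoromethyl member is -49.6 kcal/mol and that of the cyclopropyl member -49.3 kcal/mol: a difference of 0.3 kcal/mol, too close to call.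

In free energy, -31.3 kcal/mol is computed as the reaction energy of the trifluoromethyl member, -29.6 kcal/mol as that of the cyclopropyl member; the two differ by 1.7 kcal/mol, with the trifluoromethyl member the lower.

On paper, the cyclopropyl member's reaction forwards and the trifluoromethyl member's backwards add up to an exchange, whose energy is the cyclopropyl member's reaction energy less the trifluoromethyl member's.

The shifts from electronic energy to free energy are +18.3 kcal/mol (the trifluoromethyl member) and +19.7 kcal/mol (the cyclopropyl member); the difference reads +0.3 kcal/mol in electronic energy and +1.7 kcal/mol in free energy and so changes by 1.4 kcal/mol.

For 289 counted pairs from 214 reactions of the class, 0.6 kcal/mol is the median size of a difference's change, 19.2 kcal/mol that of a reaction energy's shift; in eight pairs out of ten the change is 1.0 kcal/mol or less; for the 224 pairs that can be ranked in electronic energy, the ranking in free energy is the same in 208, reversed in none and too close to call in 16; the pairs counted for the class include this pair.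

If a further pair from the class is to be judged, no correction is applied: the difference in electronic energy is taken over in free energy, and eight times out of ten that misses by 1.0 kcal/mol or less; the lower member stays the lower in 208 of 224 pairs that can be ranked; single reaction energies are shifted at least twice as much, 19.2 kcal/mol against 0.6 kcal/mol in the median; whether the harmonic treatment is right in itself, these counts do not say.

For this pair the rule is off by 1.4 kcal/mol, a miss outside the 1.0 kcal/mol that covers eight pairs in ten; the call is too close in electronic energy; in free energy the lower reaction energy belongs to the trifluoromethyl member.

How often such an estimate holds was counted on some computed cases of the class; for further cases it may hold less often.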